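What does this nitrile sulfide do to the vinyl thiazole, and how far does the barrier of the step move between two kinds of calculation?

Start with the drawing, `Clc1ccc([C:4]#[N+:3][S-:9])cc1.c1csc([CH:5]=[CH2:7])n1>>Clc1ccc([C:4]2=[N:3][S:9][CH2:7][C@H:5]2c2nccs2)cc1`, and look at what sits on the reacting atoms. In the nitrile sulfide, C4 carries a para-chlorophenyl ring and is triple-bonded to N3. N3 bears a formal positive charge, and S9, bonded to N3 at the end of the chain, bears a formal negative one. The partner holds a vinyl group: C5 bears one hydrogen and the thiazole ring, attached through the ring carbon that lies between sulfur and nitrogen, and C7 is an unsubstituted methylene end.

As drawn, from left to right, this step is a 1,3-dipolar cycloaddition of a nitrile sulfide to an alkene.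

Now trace the atoms. Two bonds form: C4-C5 joins the carbon bearing the chlorophenyl ring to the carbon bearing the thiazole ring, and S9-C7 joins the sulfur to the methylene end. C4-N3 drops from a triple to a double bond. C5-C7 drops to a single bond. The nitrogen and the sulfur stay bonded to each other, and the chlorophenyl and thiazole rings stay as drawn.

New in the product is a five-membered ring made of C4, N3, S9, C7 and C5, and both formal charges are gone. C4 now bears the chlorophenyl ring and its double bond to N3. S9 bears N3 and C7. C5 bears the thiazole ring and one hydrogen, and it is a stereocentre, drawn with one configuration.

Both barriers are electronic energies in the gas phase, counted from the complex of the two partners, on geometries from B3LYP-D3(BJ)/def2-SVP. The two molecules first bind to a complex that lies 10.7 kcal/mol below them at B3LYP-D3(BJ)/def2-SVP; from the separated molecules the saddle point stands at 0.8 kcal/mol: the barriers here count from the complex, where the climb starts. The depth of the complex is no sharp number here: in a double-zeta basis close partners borrow each other's basis functions, and that lowers both the complex and the transition state by a few kcal/mol against the separated molecules. From B3LYP-D3(BJ)/def2-SVP to ωB97M-V/def2-TZVP this step's barrier goes from 11.5 kcal/mol to 13.0 kcal/mol: by +1.5 kcal/mol. The 667 steps of its class computed alike show +2.8 kcal/mol in the median for that change, eight of ten between +1.7 kcal/mol and +4.0 kcal/mol: this step lies under the lower end of that span. What to allow for on a next step of this class computed alike: 1.2 kcal/mol around the barrier at B3LYP-D3(BJ)/def2-SVP with the class's median added, as in eight of ten or more of these steps. For this step the sum did not come within the allowance: 14.3 kcal/mol, 1.3 kcal/mol from its barrier at ωB97M-V/def2-TZVP; with nothing added the two barriers lie 1.5 kcal/mol apart; this step is itself among the 667 steps counted.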